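The bonds to be made and the bonds that change order are named by the atom labels of the reaction as drawn: `C[c:10]1[n:5][n:7][cH:2][n:1][n:4]1.CC[C:6](C)=[CH2:11]>>CC[C@@:6]1(C)[C@@H:2]2[N:7]=[N:5][C@@:10](C)([N:4]=[N:1]2)[CH2:11]1`. The step drawn here, read from left to right, is a Diels-Alder reaction of an azine with an alkene. The azine `C[c:10]1[n:5][n:7][cH:2][n:1][n:4]1` is a six-membered ring of four nitrogen atoms and two carbon atoms, in the sequence C10, N5, N7, C2, N1, N4. Its two carbon atoms stand opposite each other across the ring: C10 carries a methyl group and C2 carries a hydrogen. The nitrogen atoms stand in two adjacent pairs, N5 with N7 and N4 with N1. The alkene `[CH2:11]=[C:6](C)CC` has its double bond between C11, a methylene end, and C6, which carries a methyl group and an ethyl group. Two bonds form: C10-C11 joins the methyl-bearing ring carbon to the methylene end, and C2-C6 joins the ring carbon with the hydrogen to the alkene carbon with the two alkyl groups. No bond breaks outright. The alkene bond C11-C6 drops to a single bond. In the azine ring, C10-N4, C10-N5, N1-C2 and N7-C2 each drop to a single bond. N4-N1 rises to a double bond, as does N5-N7. The product `CC[C@:6]1(C)[CH2:11][C@:10]2(C)[N:4]=[N:1][C@H:2]1[N:7]=[N:5]2` is bicyclic: C2 and C10 are bridgeheads linked by three bridges of two atoms each, namely N7 and N5, N1 and N4, and C6 and C11. C10 now bears its methyl group, N4, N5 and C11; C2 bears its hydrogen, N1, N7 and C6; C6 bears its methyl and ethyl groups, C2 and C11. The geometries come from B3LYP-D3(BJ)/def2-SVP; the barriers, electronic energies in the gas phase, count from the separated molecules. The barrier of this step: 9.5 kcal/mol at B3LYP-D3(BJ)/def2-SVP; 13.8 kcal/mol at ωB97M-V/def2-TZVP; the move, +4.3 kcal/mol. That move has a median of +4.2 kcal/mol in its class (221 steps computed alike) and runs from +3.2 kcal/mol to +6.0 kcal/mol in eight of ten: this step lies inside that span. A next step of this class computed alike: its barrier at B3LYP-D3(BJ)/def2-SVP plus the class's median, give or take 1.8 kcal/mol, is what to expect at ωB97M-V/def2-TZVP: it held in eight of ten or more of these steps. For this step too the sum came within the allowance: 13.7 kcal/mol, 0.1 kcal/mol from its barrier at ωB97M-V/def2-TZVP.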